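Take the step as drawn, `Br/[CH:7]=[CH:1]/[CH:3]=[CH2:4].CC(=O)/[CH:8]=[CH:9]/C(F)(F)F>>CC(=O)[C@@H:8]1[C@H:7](Br)[CH:1]=[CH:3][CH2:4][C@H:9]1C(F)(F)F`, and start with what sits on the reacting atoms. In the first molecule C7 carries a bromine atom and shares a double bond with C1. C1 is joined to C3, and C3 shares a double bond with C4, a methylene end. In the second molecule C8 and C9 share the double bond. C8 carries the acetyl group and C9 carries the trifluoromethyl group.

What has to change? On the right, C4 is bonded to C9 and C7 is bonded to C8, so the product holds a six-membered ring. The bonds C4-C9 and C7-C8 form. C3-C1 rises to a double bond, while C4-C3, C1-C7 and C9-C8 each drop to a single bond.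

As drawn, from left to right, this step is a Diels-Alder reaction.

The saddle point of this step and the minima on both sides were optimised at B3LYP-D3(BJ)/def2-SVP in gas phase. At that saddle point the reacting atoms form a ring of six atoms, and its shape is endo, with the acetyl carbonyl group s-cis to the C8-C9 double bond. Every other level you meet here is a single point on those geometries.

So what is open? How high is the barrier? And how far does that number differ from one level to the next? Barriers are counted from the separated molecules; unless something else is named they are given in electronic energy, in the gas phase, at B3LYP-D3(BJ)/def2-SVP.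

Start with the shifts, and stay close to the name of the geometry's own level. Going from B3LYP-D3(BJ)/def2-SVP to B3LYP/def2-SVP//B3LYP-D3(BJ)/def2-SVP, in electronic energy in the gas phase, raises the barrier, counted from the separated molecules, by 12.8 kcal/mol. Now what happens when you change the basis set? Going from B3LYP-D3(BJ)/def2-SVP to B3LYP-D3(BJ)/def2-TZVP//B3LYP-D3(BJ)/def2-SVP, in electronic energy in the gas phase, raises the barrier, counted from the separated molecules, by 5.5 kcal/mol. What about a level with another name altogether? Going from B3LYP-D3(BJ)/def2-SVP to M06-2X/6-31G(d)//B3LYP-D3(BJ)/def2-SVP, in electronic energy in the gas phase, raises the barrier, counted from the separated molecules, by 3.1 kcal/mol. And the next one? Going from B3LYP-D3(BJ)/def2-SVP to PBE0-D3(BJ)/def2-TZVP//B3LYP-D3(BJ)/def2-SVP, in electronic energy in the gas phase, raises the barrier, counted from the separated molecules, by 2.9 kcal/mol. And the one after that? Going from B3LYP-D3(BJ)/def2-SVP to ωB97X-D/def2-SVP//B3LYP-D3(BJ)/def2-SVP, in electronic energy in the gas phase, raises the barrier, counted from the separated molecules, by 4.7 kcal/mol.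

You have the shifts, so what are the barriers themselves, taken in the same order? With the saddle point and the minima on both sides kept as optimised at B3LYP-D3(BJ)/def2-SVP, the barrier in electronic energy above the separated molecules in the gas phase comes to 5.1 kcal/mol at B3LYP-D3(BJ)/def2-SVP, 17.9 kcal/mol at B3LYP/def2-SVP, 10.6 kcal/mol at B3LYP-D3(BJ)/def2-TZVP, 8.2 kcal/mol at M06-2X/6-31G(d), 8.0 kcal/mol at PBE0-D3(BJ)/def2-TZVP and 9.8 kcal/mol at ωB97X-D/def2-SVP.

Now turn to the other end of the path, and ask how the product stands against the reactants. The step comes out with a -47.7 kcal/mol reaction energy at B3LYP-D3(BJ)/def2-SVP in the gas phase, in electronic energy, between the separate, relaxed molecules of the two sides. Next in the order you have been using comes a -35.4 kcal/mol reaction energy at B3LYP/def2-SVP//B3LYP-D3(BJ)/def2-SVP in the gas phase, in electronic energy, between the separate, relaxed molecules of the two sides. Then comes a -38.1 kcal/mol reaction energy at B3LYP-D3(BJ)/def2-TZVP//B3LYP-D3(BJ)/def2-SVP in the gas phase, in electronic energy, between the separate, relaxed molecules of the two sides. After it you find a -52.6 kcal/mol reaction energy at M06-2X/6-31G(d)//B3LYP-D3(BJ)/def2-SVP in the gas phase, in electronic energy, between the separate, relaxed molecules of the two sides. The calculation closes with a -48.5 kcal/mol reaction energy at PBE0-D3(BJ)/def2-TZVP//B3LYP-D3(BJ)/def2-SVP in the gas phase, in electronic energy, between the separate, relaxed molecules of the two sides and a -53.9 kcal/mol reaction energy at ωB97X-D/def2-SVP//B3LYP-D3(BJ)/def2-SVP in the gas phase, in electronic energy, between the separate, relaxed molecules of the two sides.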